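In `COC(OC)[C:6](=[O:7])[N-:1][N+:3]#[C:2]c1ccccc1>>COC(OC)[c:6]1[o:7][c:2](-c2ccccc2)[n:3][n:1]1`, one bond has to be made, C2-O7, and none is drawn as broken. In the reactant, C6 carries the dimethoxymethyl group and a double bond to O7, and it is joined to N1, which bears the negative charge. N1 is bonded to N3, which bears the positive charge, and N3 has a triple bond to C2, the carbon that holds the phenyl ring. The product contains a five-membered ring of two nitrogens, one oxygen and two carbons, with the phenyl ring on one of these carbons and the dimethoxymethyl group on the other. Other bonds change in the drawing as well: C6-O7 drops to a single bond, N1-C6 rises to a double bond, and C2-N3 is drawn triple on the left and double in the ring. Both formal charges are gone in the product. The step drawn here, read from left to right, is a ring closure of an N-acyl nitrile imine to a 1,3,4-oxadiazole.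

How high is the saddle point on the way from the open chain to the ring? From which point is that height counted, and how far does the number move when the same geometries are taken to other levels? Energies are given in electronic energy at ωB97M-V/def2-TZVP//B3LYP-D3(BJ)/def2-SVP in the gas phase, unless something else is named, and a barrier is counted from the reactant at its lowest located minimum. Closing C2-O7 costs a barrier in electronic energy above the reactant at its lowest located minimum at ωB97M-V/def2-TZVP//B3LYP-D3(BJ)/def2-SVP in the gas phase that comes to 4.4 kcal/mol. The reactant is one molecule, so the count begins on that molecule. The path offers a starting point of its own, and there the calculation places a barrier in electronic energy above the minimum at the reactant end of the path at ωB97M-V/def2-TZVP//B3LYP-D3(BJ)/def2-SVP in the gas phase that comes to 4.4 kcal/mol.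

What do other levels make of the same geometries? With the saddle point and the minima on both sides kept as optimised at B3LYP-D3(BJ)/def2-SVP, the barrier in electronic energy above the reactant at its lowest located minimum in the gas phase comes to 5.7 kcal/mol at B3LYP-D3(BJ)/def2-SVP, 5.1 kcal/mol at B3LYP/6-31G(d), 3.8 kcal/mol at B3LYP-D3(BJ)/6-31G(d), 6.2 kcal/mol at M06-2X/6-31G(d) and 4.4 kcal/mol at ωB97M-V/def2-TZVP. Three of them can each be set against the level on which the geometries were optimised. In the first comparison, in electronic energy in the gas phase, the change from B3LYP-D3(BJ)/def2-SVP to B3LYP/6-31G(d)//B3LYP-D3(BJ)/def2-SVP moves the barrier, counted from the reactant at its lowest located minimum, by 0.6 kcal/mol, which counts as about the same. For the second comparison, in electronic energy in the gas phase, the change from B3LYP-D3(BJ)/def2-SVP to B3LYP-D3(BJ)/6-31G(d)//B3LYP-D3(BJ)/def2-SVP lowers the barrier, counted from the reactant at its lowest located minimum, by 1.9 kcal/mol. For the third, in electronic energy in the gas phase, the change from B3LYP-D3(BJ)/def2-SVP to M06-2X/6-31G(d)//B3LYP-D3(BJ)/def2-SVP moves the barrier, counted from the reactant at its lowest located minimum, by 0.4 kcal/mol, which counts as about the same.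

Where does the step lead? The ring closure has a -32.0 kcal/mol reaction energy in electronic energy between the minima at the two ends of the path at B3LYP-D3(BJ)/def2-SVP in the gas phase. The step shows a -41.3 kcal/mol reaction energy in electronic energy between the minima at the two ends of the path at ωB97M-V/def2-TZVP//B3LYP-D3(BJ)/def2-SVP in the gas phase.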